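`O=c1o[cH:7][cH:8][cH:3][cH:6]1.Cc1ccc([CH:9]=[CH2:5])cc1>>Cc1ccc([C@H:9]2[C@@H:6]3C(=O)O[C@@H:7]([CH:8]=[CH:3]3)[CH2:5]2)cc1`

`O=c1o[cH:7][cH:8][cH:3][cH:6]1.c1ccc([CH:9]=[CH2:5])nc1>>O=C1O[C@H:7]2[CH:8]=[CH:3][C@@H:6]1[C@H:9](c1ccccn1)[CH2:5]2`

The two reactions drawn here belong to one class: read from left to right, each is a Diels-Alder reaction of a 2-pyrone with an alkene.

What stays the same in both reactions is the pyrone and everything that happens to it. The pyrone is a six-membered ring of five carbons and one oxygen, with a carbonyl group on a carbon next to that oxygen. Its two reacting end atoms are C7, bonded to the ring oxygen, and C6, bonded to the carbonyl carbon, with C8 and C3 between them. The partner in each reaction is an alkene with a ring substituent: C5 is its methylene end, and C9 carries the ring.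

Two bonds form, the same two in both reactions: C6-C9 and C7-C5. As drawn, no bond is cut outright. C8-C7 drops to a single bond, C6-C3 drops to a single bond, C9-C5 drops to a single bond, and C3-C8 rises to a double bond.

The one group that changes sits directly on C9, an atom that gains a bond. In the 4-methylphenyl member it is a benzene ring with a methyl group opposite the point of attachment. In the 2-pyridyl member it is a pyridine ring, joined through the carbon next to its nitrogen.

Each product is a bridged bicyclic lactone. C6 and C7 are the bridgeheads, linked by the ester unit, by the C3-C8 double bond and by the C9-C5 unit, and the varied group stays on C9, beside C6.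

Which barrier is the lower is said only for gaps over 1.0 kcal/mol; every barrier below is an electronic energy in the gas phase; each structure is the one optimised at B3LYP-D3(BJ)/def2-SVP, whatever the level of its energy; the zero of both barriers is the separated molecules.

At B3LYP/def2-SVP one finds a barrier of 24.3 kcal/mol for the 4-methylphenyl member and of 22.9 kcal/mol for the 2-pyridyl member; between the two lies a gap of 1.4 kcal/mol, the 2-pyridyl member being the lower.

The 4-methylphenyl member's barrier stands at 13.3 kcal/mol and the 2-pyridyl member's at 12.1 kcal/mol at B3LYP-D3(BJ)/def2-SVP, a gap of 1.2 kcal/mol with the 2-pyridyl member as the lower.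

The change from B3LYP/def2-SVP to B3LYP-D3(BJ)/def2-SVP moves the 4-methylphenyl member's barrier by -11.0 kcal/mol and the 2-pyridyl member's by -10.8 kcal/mol: the gap (the 2-pyridyl member's barrier less the 4-methylphenyl member's) goes from -1.4 kcal/mol to -1.2 kcal/mol and so moves by 0.2 kcal/mol.

With 178 pairs of 125 reactions of this class counted, barriers move by 11.0 kcal/mol in the median, gaps by 0.8 kcal/mol, each taken without its sign; in eight of ten pairs the gap moves by 1.4 kcal/mol at most; counted over the 122 pairs whose gap is called at B3LYP/def2-SVP: the same order at B3LYP-D3(BJ)/def2-SVP in 107, the other order in 1, too close to call in 14; the count holds this pair too.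

As for a further pair of this class, what the gap is at B3LYP/def2-SVP serves as the estimate at B3LYP-D3(BJ)/def2-SVP, and 1.4 kcal/mol is what eight of ten keep within; the barriers themselves move at least twice as far: 11.0 kcal/mol in the median against 0.8 kcal/mol; how true either level is lies outside these numbers.

Worked on this pair: a move of 0.2 kcal/mol, within the 1.4 kcal/mol that eight of ten keep; the 2-pyridyl member has the lower barrier at B3LYP/def2-SVP and at B3LYP-D3(BJ)/def2-SVP alike: the order holds.

How often such an estimate holds was counted on some computed cases of the class; for further cases it may hold less often.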